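Start with what sits where. The step as drawn is `COC[C:9]([N-:4][N+:1]#[C:6]C)=[O:3]>>COC[c:9]1[n:4][n:1][c:6](C)[o:3]1`. On the left, C9 is a carbonyl carbon: it holds O3 as its carbonyl oxygen, a methoxymethyl group and N4. N4 carries the formal negative charge and is bonded to N1, which carries the formal positive charge. N1 is triple-bonded to C6, and C6 has a methyl group as its other neighbour. So the reacting atoms make an open chain, O3, C9, N4, N1, C6, with a group on each of the two carbons and no other group on either nitrogen.

The step drawn here, read from left to right, is a ring closure of an N-acyl nitrile imine to a 1,3,4-oxadiazole.

The product carries no formal charges. It has a five-membered ring. In that ring O3 sits between C6 and C9, and the two nitrogens sit side by side. The methyl group stays on C6 and the methoxymethyl group stays on C9. One bond forms as drawn, C6-O3, and it closes the ring; no bond breaks. In the drawing C9-O3 drops to a single bond, N1-C6 drops from a triple to a double bond and N4-C9 rises to a double bond. What the drawing leaves open is the height of the climb and the place on the way where the C6-O3 bond gets made.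

Now to the calculation. The level is B3LYP-D3(BJ)/def2-SVP in the gas phase and the energies are given in electronic energy, unless something else is named; a barrier is counted from the minimum at the reactant end of the path. The charges are IAO charges and the bond orders are of Wiberg's kind, in the IAO basis.

Take the gap between C6 and O3: at 2% of the stretch of the path in which the bonds change the electronic energy at B3LYP-D3(BJ)/def2-SVP in the gas phase is 6.1 kcal/mol above the minimum at the reactant end of the path, with C6-O3 at 2.55 Å (bond order 0.11).

Where does the transition state lie? The transition state lies at 27% of the stretch of the path in which the bonds change.

How high does it stand? The climb comes out as a 7.1 kcal/mol barrier in electronic energy above the minimum at the reactant end of the path at B3LYP-D3(BJ)/def2-SVP in the gas phase. Beside it stands a 5.1 kcal/mol barrier in electronic energy above the minimum at the reactant end of the path at ωB97M-V/def2-TZVP//B3LYP-D3(BJ)/def2-SVP in the gas phase.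

How far has the bond change come at that transition state? Judged by how far the bond change has come at the transition state, 16% (under 40% early, over 60% late), the transition state is early; the per cent of the stretch says where it lies on the way, which is another measure. Along the path the bonds change in one stage.

At what point of the stretch has C6-O3 gone through the middle of its change? C6-O3 is half changed at 61% of the stretch of the path in which the bonds change.

Back to C6 and O3 once more: at 100% of the stretch of the path in which the bonds change the electronic energy at B3LYP-D3(BJ)/def2-SVP in the gas phase is 21.7 kcal/mol below the minimum at the reactant end of the path, with C6-O3 at 1.43 Å (bond order 1.02). At 100% of that stretch the path is not yet at its end: the energy there lies 8.9 kcal/mol above the minimum at the product end of the path. The step as a whole comes out with a reaction energy of -30.6 kcal/mol in electronic energy between the minima at the two ends of the path at B3LYP-D3(BJ)/def2-SVP in the gas phase. On the same geometries the more reliable ωB97M-V/def2-TZVP gives this step a reaction energy of -39.2 kcal/mol.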